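What sits on or next to the reacting atoms, as drawn? The reaction is `CS/[CH:3]=[CH:2]/[CH:4]=[CH2:6].COC(=O)C[CH:1]=[O:8]>>COC(=O)C[C@@H:1]1[C@@H:3](SC)[CH:2]=[CH:4][CH2:6][O:8]1`. On the left, C3 carries a methylthio group and C6 is a bare methylene end, with C2 and C4 standing between them in the chain. In the other reactant, C1 is an aldehyde carbon doubly bonded to O8. A methylene group links C1 to the ester group. As drawn, from left to right, this step is a hetero-Diels-Alder reaction of a diene with a heterodienophile.

What does the drawing settle for certain? Two bonds form, C3-C1 and C6-O8, and they close a ring of six atoms in the product. C2-C4 rises to a double bond, while C3-C2, C4-C6 and C1-O8 each drop to a single bond.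

The drawing gives no energy, so what could be inferred from it alone? The forecaster reasoned that a carbonyl partner would be poorer than an alkene, so the barrier should stand above that of an all-carbon case. The forecaster thought that the sulfur donor on C3 would bring the barrier down somewhat. The forecaster judged that the ester group would activate the carbonyl only inductively. For the overall energy change, a clearly downhill step would be expected. The forecaster reasoned that a carbonyl pi bond and a carbon-carbon pi bond would be traded for two sigma bonds. It expected less gain than in an all-carbon case because the carbonyl pi bond would be strong.

Before a number can mean anything, its terms have to be fixed. The setting, unless another is named: electronic energy, ωB97M-V/def2-TZVP//B3LYP-D3(BJ)/def2-SVP, the gas phase, with a barrier measured from the separated molecules.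

How high, then, is the saddle point? The calculation arrives at a barrier that comes to 23.9 kcal/mol in electronic energy above the separated molecules at ωB97M-V/def2-TZVP//B3LYP-D3(BJ)/def2-SVP in the gas phase. The blind forecast of 27.0 kcal/mol for the barrier in electronic energy above the separated molecules at ωB97M-V/def2-TZVP//B3LYP-D3(BJ)/def2-SVP in the gas phase lies 3.1 kcal/mol over the calculated value.

Does that height depend on the method applied to the same structures? With the saddle point and the minima on both sides kept as optimised at B3LYP-D3(BJ)/def2-SVP, the barrier in electronic energy above the separated molecules in the gas phase comes to 16.3 kcal/mol at B3LYP-D3(BJ)/def2-SVP, 22.1 kcal/mol at M06-2X/6-311+G(d,p), 24.1 kcal/mol at M06-2X/def2-TZVP and 23.9 kcal/mol at ωB97M-V/def2-TZVP.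

A sceptic then asks how far each method departs from the one that supplied the geometries. In electronic energy in the gas phase, the change from B3LYP-D3(BJ)/def2-SVP to M06-2X/6-311+G(d,p)//B3LYP-D3(BJ)/def2-SVP raises the barrier, counted from the separated molecules, by 5.8 kcal/mol. A second departure stands beside it: in electronic energy in the gas phase, the change from B3LYP-D3(BJ)/def2-SVP to M06-2X/def2-TZVP//B3LYP-D3(BJ)/def2-SVP raises the barrier, counted from the separated molecules, by 7.8 kcal/mol.

What happens once the molecules are surrounded by a continuum? For acetonitrile there are two models to set side by side: the barrier, counted from the separated molecules, rises by 3.2 kcal/mol on the way from the gas phase into a conductor-like polarizable continuum model of acetonitrile, at B3LYP-D3(BJ)/def2-SVP, in electronic energy, and the barrier, counted from the separated molecules, rises by 3.3 kcal/mol on the way from the gas phase into the SMD (solvation model based on density) continuum model of acetonitrile, at B3LYP-D3(BJ)/def2-SVP, in electronic energy. Toluene gets the same test: the barrier, counted from the separated molecules, rises by 1.8 kcal/mol on the way from the gas phase into a conductor-like polarizable continuum model of toluene, at B3LYP-D3(BJ)/def2-SVP, in electronic energy, and the barrier, counted from the separated molecules, rises by 2.1 kcal/mol on the way from the gas phase into the SMD (solvation model based on density) continuum model of toluene, at B3LYP-D3(BJ)/def2-SVP, in electronic energy.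

Where does the step lead, and how is its end counted? The step has a reaction energy that comes to -23.6 kcal/mol in electronic energy between the minima at the two ends of the path at ωB97M-V/def2-TZVP//B3LYP-D3(BJ)/def2-SVP in the gas phase. The path has a reaction energy that comes to -20.0 kcal/mol in electronic energy between the minima at the two ends of the path at B3LYP-D3(BJ)/def2-SVP in the gas phase. The ring closure has a reaction energy that comes to -28.0 kcal/mol in electronic energy between the separate, relaxed molecules of the two sides at ωB97M-V/def2-TZVP//B3LYP-D3(BJ)/def2-SVP in the gas phase. The blind forecast of -21.0 kcal/mol for the reaction energy in electronic energy between the separate, relaxed molecules of the two sides at ωB97M-V/def2-TZVP//B3LYP-D3(BJ)/def2-SVP in the gas phase lies 7.0 kcal/mol over the calculated value.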